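`C[C:3](=[O:2])[N:6](c1ccccc1Cl)[SiH3:4]>>C/[C:3]([O:2][SiH3:4])=[N:6]\c1ccccc1Cl`

`C[C:3](=[O:2])[N:6](c1cccc(F)c1)[SiH3:4]>>C/[C:3]([O:2][SiH3:4])=[N:6]\c1cccc(F)c1`

Read from left to right, both reactions drawn here are of one class: each is a 1,3-shift of a silyl group from nitrogen to oxygen.

The 2-chlorophenyl member and the 3-fluorophenyl member share one frame: each starting molecule is an acetamide whose nitrogen, N6, carries a silyl group and a substituted phenyl ring. The silicon of that silyl group is Si4, and it bears three hydrogens. The carbonyl carbon C3 is bonded to N6, carries a methyl group and has a double bond to the oxygen O2.

The bond changes are the same in both reactions. Si4-N6 breaks and Si4-O2 forms. N6-C3 rises to a double bond, and C3-O2 drops to a single bond.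

The one change between the members lies in the ring on N6, and N6 is itself a reacting atom. In the 2-chlorophenyl member, chlorine stands on the ring carbon next to the carbon bonded to N6. In the 3-fluorophenyl member, fluorine stands on a ring carbon with one ring carbon between it and the carbon bonded to N6. Neither halogen is bonded to a reacting atom.

Each product is a silyl imidate: C3 carries the methyl group, the silyl-bearing O2 and a double bond to N6, and N6 carries the substituted ring.

Which barrier is the lower is said only for gaps over 1.0 kcal/mol; electronic energy and the level B3LYP-D3(BJ)/def2-SVP hold for every barrier here; for either member a barrier is the height above the reactant at its lowest located minimum; no structure is optimised anew in the solvent model: the geometries are the gas-phase ones.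

The 2-chlorophenyl member's barrier stands at 13.5 kcal/mol and the 3-fluorophenyl member's at 12.2 kcal/mol in the gas phase, a gap of 1.3 kcal/mol with the 3-fluorophenyl member as the lower.

The barriers in a conductor-like polarizable continuum model of acetonitrile are 14.2 kcal/mol for the 2-chlorophenyl member and 12.3 kcal/mol for the 3-fluorophenyl member; between the two lies a gap of 1.9 kcal/mol, the 3-fluorophenyl member being the lower.

Going from the gas phase to the conductor-like model of acetonitrile, the barrier of the 2-chlorophenyl member moves by +0.7 kcal/mol, that of the 3-fluorophenyl member by +0.1 kcal/mol: the gap (the 3-fluorophenyl member's barrier less the 2-chlorophenyl member's) goes from -1.3 kcal/mol to -1.9 kcal/mol and so moves by 0.6 kcal/mol.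

Across 244 counted pairs of 171 reactions in this class, 0.8 kcal/mol is the median size of a barrier's move and 0.2 kcal/mol that of a gap's; eight of ten gaps move by 0.5 kcal/mol or less; counted over the 162 pairs whose gap is called in the gas phase: the same order in the conductor-like model of acetonitrile in 152, the other order in none, too close to call in 10; this pair is one of those counted.

When a further pair of the class is taken up, the estimate of the gap in the conductor-like model of acetonitrile is the gap in the gas phase, to within 0.5 kcal/mol in eight cases of ten; the barriers themselves move at least twice as far: 0.8 kcal/mol in the median against 0.2 kcal/mol; the 0.5 kcal/mol comes from the spread of the gaps' moves and holds nothing of the error of the continuum model.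

This pair's own move of the gap, 0.6 kcal/mol, lies beyond the 0.5 kcal/mol of eight in ten; and the order stands: the lower barrier is the 3-fluorophenyl member's in the gas phase and in the conductor-like model of acetonitrile.

How often such an estimate holds was counted on some computed cases of the class; for further cases it may hold less often.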